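`CC/[CH:6]=[CH:7]/[CH2:8][CH2:3]/[CH:9]=[CH:1]/C>>CC[C@H:6]([C@@H:1](C)[CH:9]=[CH2:3])[CH:7]=[CH2:8]`

`C/[CH:1]=[CH:9]/[CH2:3][CH2:8]/[CH:7]=[CH:6]/C(N)=O>>C[C@@H:1]([CH:9]=[CH2:3])[C@@H:6](C(N)=O)[CH:7]=[CH2:8]`

The two reactions drawn here belong to one class: read from left to right, each is a Cope rearrangement.

The same six-carbon frame carries the reaction in both members: the open chain C6, C7, C8, C3, C9, C1, with a double bond at each end and two methylene carbons, C8 and C3, joined in the middle. Both double bonds are drawn trans, and C1 bears a methyl group in each reactant. In the same step, for both members, the new bond C1-C6 forms and C3-C8 breaks. C1-C9 drops to a single bond, as does C7-C6, while C9-C3 rises to a double bond, as does C8-C7. The one group that is changed sits on C6, an atom that gains a bond in the reaction. The ethyl member has an ethyl group there; the carbamoyl member has a carbamoyl group, joined to C6 through its carbonyl carbon, which also bears the oxygen and an amino nitrogen. Each product is an open chain in which C1 and C6 are neighbouring stereocentres. C1 keeps its methyl group and carries the vinyl arm C9-C3, and C6 keeps the varied group and carries the vinyl arm C7-C8.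

No structure is optimised anew in the solvent model: the geometries are the gas-phase ones; gaps of 1.0 kcal/mol or less are left uncalled; both members' barriers are counted from the reactant at its lowest located minimum; all barriers here are electronic energies from one level, B3LYP-D3(BJ)/def2-SVP.

In the gas phase, the ethyl member has a barrier of 35.1 kcal/mol and the carbamoyl member one of 32.1 kcal/mol, a gap of 3.0 kcal/mol with the carbamoyl member as the lower.

In a conductor-like polarizable continuum model of acetonitrile the calculation gives 35.1 kcal/mol for the ethyl member and 32.5 kcal/mol for the carbamoyl member: the two lie 2.6 kcal/mol apart, and the carbamoyl member has the lower barrier.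

The ethyl member's barrier moves by 0.0 kcal/mol from the gas phase to the conductor-like model of acetonitrile, the carbamoyl member's by +0.4 kcal/mol; taken as the carbamoyl member's barrier less the ethyl member's, the gap is -3.0 kcal/mol in the gas phase and -2.6 kcal/mol in the conductor-like model of acetonitrile, a move of 0.4 kcal/mol.

With 249 pairs of 192 reactions of this class counted, a single barrier moves by a median of 0.2 kcal/mol, the gap of a pair by a median of 0.3 kcal/mol, signs left aside; eight of ten gaps stay within 0.5 kcal/mol; the order that is called in the gas phase, in 150 pairs, stands in the conductor-like model of acetonitrile in 144, is turned round in none and is too close to call in 6; this pair is among those counted.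

When a further pair of the class is taken up, carry the gap over from the gas phase to the conductor-like model of acetonitrile unchanged and allow 0.5 kcal/mol, which covers eight cases of ten; a barrier by itself moves by 0.2 kcal/mol in the median, no further than a gap (0.3 kcal/mol); none of these numbers says how accurate the continuum model is.

Here the gap moves by 0.4 kcal/mol, which is within the allowance of 0.5 kcal/mol; the pair's order holds: the carbamoyl member has the lower barrier in the gas phase and in the conductor-like model of acetonitrile.

How often such an estimate holds was counted on some computed cases of the class; for further cases it may hold less often.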